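`C[O:4][N:3]1[CH2:2][CH2:1][N:6]([c:7]2ccc(S(=O)(=O)c3cccc4ccccc34)c[cH:8]2)[CH2:9][CH2:5]1`

A naphthalene unit is tied through a sulfonyl bridge to a benzene ring, and that benzene ring carries a piperazine at the position opposite the sulfur, joined through N6. Here is the molecule: `C[O:4][N:3]1[CH2:2][CH2:1][N:6]([c:7]2ccc(S(=O)(=O)c3cccc4ccccc34)c[cH:8]2)[CH2:9][CH2:5]1`.

No bond forms or breaks: this is a piperazine ring passing out of its chair. The ring runs N6-C1-C2-N3-C5-C9 and back to N6, with N3 and N6 facing each other across it, C1 and C2 forming one side and C5 and C9 the other. Both geometries and energies were obtained with OrbMol v2 (a neural network potential). Two groups sit on this ring. N3 carries a methoxy group through O4, and N6 carries the whole aryl sulfone through C7, with the naphthalene out at the far end.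

The drawing leaves several things open. Which way does O4 point in the starting chair? Where does the ring come to rest after leaving it? How deep is the pucker along the way? Does N3 change its shape, and does the aryl group on N6 stay still?

The chair is the one in which O4 on N3 is equatorial. From the chair the ring moves to a twist-boat. In the chair the ring's puckering amplitude is 0.59 Å, at the top of the barrier 0.63 Å, in the twist-boat 0.74 Å. The total of the bond angles around N3 is about 335° in the chair, 335° at the top of the barrier and about 340° in the twist-boat. A turn about N6-C7 comes with the motion. At the top of the barrier the twist about N6-C7 (zero when flat) comes to about 5°.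

Now for the energies along the same path, one for each of the three points. The potential was built to copy ωB97M-V with def2-TZVPD. Keep the reference point in mind as you read them. Gas-phase electronic energy is meant, counted from the first minimum. To leave its first minimum, the ring has to cross a barrier of 7.1 kcal/mol. The barrier is that of a single initial conformer. Counted from the start, the final form is 4.8 kcal/mol higher. The twist-boat faces a return barrier of 2.3 kcal/mol. The opposite chair lies beyond this step and was not calculated.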